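What can be read off the drawing before any number is asked for? The reactant `C=[C:7]([O:1]O)/[CH:3]=[CH:8]\N` carries a hydroperoxy group on C7, bound through O1. C7 also bears a terminal methylene group through a double bond and is joined to C3. C3 is doubly bonded to C8, and C8 carries the amino group. In the product `C=[C:7]=[CH:3][CH:8](N)[O:1]O` the hydroperoxy group sits on C8, beside the amino group. So C7-O1 breaks and C8-O1 forms. C3-C8 drops to a single bond, and C7-C3 rises to a double bond, which leaves C7 with two cumulated double bonds. The reacting atoms O1, C7, C3 and C8 close a ring of four atoms at the transition state.

What would one expect from the structures alone? The forecaster reasoned that a shift of this kind would be electronically unfavourable as a smooth sliding of bonds, so that it should lean on charge separation. It reasoned that the lone pair of the amino group could take up positive charge spread from C7 over C3 to C8, while the leaving hydroperoxy group would carry the negative charge. The forecaster argued that C8 should attract O1 only once the old bond has loosened, so that the breaking should run ahead of the forming. The forecaster thought that separated ions would be no minimum without a medium around them, so that a single event with one saddle point should result. It pictured the migrating oxygen as bridging the two carbons midway, which would make the transition state central. The forecaster judged that the amino group and the leaving group should bring the barrier down, while lost conjugation and the making of the allene should push it up.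

Before any point of the path can be read, two conventions have to be known. On energies: unless something else is named, an energy here is an electronic energy at B3LYP-D3(BJ)/def2-SVP in the gas phase, and a barrier is counted from the minimum at the reactant end of the path. On the electronic measures: the charges are IAO charges and the bond orders are of Wiberg's kind, in the IAO basis.

Where do O1 and its two carbon partners stand on the way up? 26% into the stretch of the path in which the bonds change, the electronic energy at B3LYP-D3(BJ)/def2-SVP in the gas phase stands at 54.6 kcal/mol above the minimum at the reactant end of the path; C8-O1 is 2.34 Å long (bond order 0.12), C7-O1 is 1.85 Å long (0.61).

How high is the top? The path's own summit gives a barrier of 62.5 kcal/mol in electronic energy above the minimum at the reactant end of the path at B3LYP-D3(BJ)/def2-SVP in the gas phase. A check with the second functional on the same geometry yields a barrier of 63.1 kcal/mol in electronic energy above the minimum at the reactant end of the path at ωB97M-V/def2-TZVP//B3LYP-D3(BJ)/def2-SVP in the gas phase. On the height, then, the blind forecast of 30.0 kcal/mol for the barrier in electronic energy above the minimum at the reactant end of the path at B3LYP-D3(BJ)/def2-SVP in the gas phase came out 32.5 kcal/mol too low.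

Where along the stretch does that summit sit? The blind forecast that the transition state would be central holds: judged by how far the bond changes have come, the transition state is central.

Which of the two bonds to O1 moves when? The sequence: the forecast that C7-O1 would change before C8-O1 along the path holds: along the path C7-O1 changes before C8-O1.

Does anything interrupt the journey between the two ends? As to the form of the path, the forecast that the path would run in one stage holds: the path has a single stage.

What remains is to look at O1 at the product end, where its distance to C8 and to C7 tells whose oxygen it is. 99% into the stretch of the path in which the bonds change, the electronic energy at B3LYP-D3(BJ)/def2-SVP in the gas phase stands at 37.5 kcal/mol above the minimum at the reactant end of the path; C8-O1 is 1.54 Å long (bond order 0.81), C7-O1 is 2.40 Å long (0.02).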